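Bonds to make and break, by atom label, in `CO/[CH:6]=[CH:3]/CCC/[CH:8]=[CH:2]/[C:1](C(F)(F)F)=[CH2:7]>>CO[C@H:6]1[CH2:7][C:1](C(F)(F)F)=[CH:2][C@@H:8]2CCC[C@@H:3]21`: C7-C6 and C8-C3 are the new ones, and the other four changes are changes of bond order. The step drawn here, read from left to right, is an intramolecular Diels-Alder reaction.

The reactant is one open chain with no ring in it. At one end, the methoxy group sits on C6, and C6 is double-bonded to C3, drawn trans. From C3 a tether of three methylene groups runs to C8. C8 is double-bonded to C2, also drawn trans, C2 is single-bonded to C1, and C1 is double-bonded to C7, a methylene end. C1 also carries the trifluoromethyl group. So the chain C7, C1, C2, C8 is the diene, and the C6-C3 double bond is the dienophile, held to it by the tether.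

Now the changes, read along the chain. C7-C6 forms between the methylene end and the carbon with the methoxy group. C8-C3 forms between the two carbons that the tether links. C1-C2 rises to a double bond. C7-C1, C2-C8 and C6-C3 each drop to a single bond. Every atom of the reactant stays in the one molecule.

New in the product `CO[C@H:6]1[CH2:7][C:1](C(F)(F)F)=[CH:2][C@@H:8]2CCC[C@@H:3]21` are two rings: a six-membered carbocycle of C6, C7, C1, C2, C8 and C3, and a five-membered ring made up of the tether with C3 and C8, the two rings sharing C8-C3. The trifluoromethyl group now stands on a ring alkene carbon, and C6, C3 and C8 are drawn as defined stereocentres.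

The geometries come from B3LYP-D3(BJ)/def2-SVP; the barriers, electronic energies in the gas phase, count from the reactant at its lowest located minimum. Between B3LYP-D3(BJ)/def2-SVP and ωB97M-V/def2-TZVP this step's barrier moves by +5.9 kcal/mol: from 23.8 kcal/mol to 29.7 kcal/mol. That move has a median of +5.0 kcal/mol in its class (329 steps computed alike) and runs from +4.1 kcal/mol to +6.1 kcal/mol in eight of ten: this step lies inside that span. In eight of ten or more of these steps the class's median, added to the barrier at B3LYP-D3(BJ)/def2-SVP, gave the barrier at ωB97M-V/def2-TZVP to within 1.1 kcal/mol: on a next step of the class computed alike allow for that much. This step's own sum, 28.8 kcal/mol, misses its barrier at ωB97M-V/def2-TZVP by 0.9 kcal/mol: within the allowance.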